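I start with the bonds, and for those I write the step out: `C/[N:2]=[C:5](\C1CC1)[CH-:3][N+:6]#[C:9]c1cccc(C#N)c1>>C[n:2]1[c:5](C2CC2)[cH:3][n:6][c:9]1-c1cccc(C#N)c1`. C9-N2 has to form. Nothing has to break as drawn.

As drawn, from left to right, this step is a ring closure of a C-imidoyl nitrile ylide to an imidazole.

Now I read the left side. N2 carries the methyl group and is drawn double to C5. C5 carries the cyclopropyl group and is drawn single to C3. C3 bears the negative formal charge and N6 the positive one. N6 is drawn triple to C9, and C9 carries the benzene ring with the cyano group. That gives an open chain of five atoms: N2, C5, C3, N6, C9. The new bond joins the two ends of this chain, so a five-membered ring closes. On the right side C9-N6, C5-N2 and C3-C5 stand in that ring, and the drawing carries no formal charges.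

That settles the structures. Now I fix the frame for the energies. The saddle point and the minima on both sides were optimised at B3LYP-D3(BJ)/def2-SVP in the gas phase. Every other level here is a single point on those geometries. So I have three open questions. What does going to each other level do to the barrier? How high is the barrier at each level? What does the reaction energy come to at each?

Unless something else is named, barriers are counted from the reactant at its lowest located minimum and given in electronic energy, in the gas phase, at B3LYP-D3(BJ)/def2-SVP.

I take the shifts now, one functional after another, and within a functional one basis set after another. With B3LYP-D3(BJ)/def2-SVP as the reference, B3LYP/6-31G(d)//B3LYP-D3(BJ)/def2-SVP moves the barrier, counted from the reactant at its lowest located minimum, by no more than 0.7 kcal/mol, in electronic energy in the gas phase: the two values count as about the same. Next, with B3LYP-D3(BJ)/def2-SVP as the reference, M06-2X/def2-TZVP//B3LYP-D3(BJ)/def2-SVP moves the barrier, counted from the reactant at its lowest located minimum, by no more than 0.5 kcal/mol, in electronic energy in the gas phase: the two values count as about the same. Then, with B3LYP-D3(BJ)/def2-SVP as the reference, PBE0-D3(BJ)/def2-SVP//B3LYP-D3(BJ)/def2-SVP moves the barrier, counted from the reactant at its lowest located minimum, by no more than 0.3 kcal/mol, in electronic energy in the gas phase: the two values count as about the same. Next, with B3LYP-D3(BJ)/def2-SVP as the reference, PBE0-D3(BJ)/def2-TZVP//B3LYP-D3(BJ)/def2-SVP moves the barrier, counted from the reactant at its lowest located minimum, by no more than 0.2 kcal/mol, in electronic energy in the gas phase: the two values count as about the same. Then, with B3LYP-D3(BJ)/def2-SVP as the reference, ωB97X-D/def2-TZVP//B3LYP-D3(BJ)/def2-SVP moves the barrier, counted from the reactant at its lowest located minimum, by no more than 0.9 kcal/mol, in electronic energy in the gas phase: the two values count as about the same.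

Now I write down the barriers themselves, with the geometry's own level in front and the others in the same order. The barrier in electronic energy above the reactant at its lowest located minimum in the gas phase, always with the saddle point and the minima on both sides as optimised at B3LYP-D3(BJ)/def2-SVP, comes to 1.6 kcal/mol at B3LYP-D3(BJ)/def2-SVP, 2.3 kcal/mol at B3LYP/6-31G(d), 2.1 kcal/mol at M06-2X/def2-TZVP, 1.3 kcal/mol at PBE0-D3(BJ)/def2-SVP, 1.4 kcal/mol at PBE0-D3(BJ)/def2-TZVP and 2.5 kcal/mol at ωB97X-D/def2-TZVP.

The reaction energies remain, and I go through them in the same order. The calculation gives the step a reaction energy of -62.6 kcal/mol at B3LYP-D3(BJ)/def2-SVP in the gas phase, in electronic energy, between the reactant and the product, each at its lowest located minimum. Next I note a reaction energy of -60.8 kcal/mol at B3LYP/6-31G(d)//B3LYP-D3(BJ)/def2-SVP in the gas phase, in electronic energy, between the reactant and the product, each at its lowest located minimum. Then comes a reaction energy of -67.7 kcal/mol at M06-2X/def2-TZVP//B3LYP-D3(BJ)/def2-SVP in the gas phase, in electronic energy, between the reactant and the product, each at its lowest located minimum. The following pair is a reaction energy of -70.0 kcal/mol at PBE0-D3(BJ)/def2-SVP//B3LYP-D3(BJ)/def2-SVP in the gas phase, in electronic energy, between the reactant and the product, each at its lowest located minimum and a reaction energy of -67.8 kcal/mol at PBE0-D3(BJ)/def2-TZVP//B3LYP-D3(BJ)/def2-SVP in the gas phase, in electronic energy, between the reactant and the product, each at its lowest located minimum. My list closes with a reaction energy of -68.1 kcal/mol at ωB97X-D/def2-TZVP//B3LYP-D3(BJ)/def2-SVP in the gas phase, in electronic energy, between the reactant and the product, each at its lowest located minimum.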